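Problem: for `C[CH:9]=[O:3].C[NH:6][NH2:4]>>[H]/[N:4]=[N:6]\C.C[CH2:9][OH:3]`, what is the barrier of this double hydrogen transfer, and what is the reaction energy between the minima at the two ends of the path? The convention for the energies is this: counted from the complex of the two partners, in electronic energy, in the gas phase, at B3LYP-D3(BJ)/def2-SVP: so every barrier here is meant unless something else is named.

Solution. To name the molecules, partner A is `C[NH:6][NH2:4]`, which bears H4, H6, N4 and N6, and partner B is `C[CH:9]=[O:3]`, which bears O3 and C9. Reading the drawn structures, N6-H6 breaks and H6-C9 forms, while N4-H4 breaks and H4-O3 forms. N6-N4 rises to a double bond and C9-O3 drops to a single bond. The atoms N4, H4, O3, C9, H6 and N6 close a ring of six at the transition state, so both hydrogens can travel within one cyclic arrangement.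

How high should the climb be? The forecaster reasoned that the diazene product is a high-energy species and that the cyclic transfer must break two nitrogen-hydrogen bonds at once, and therefore expected a costly step, counted from the complex. At this level the transfer has a barrier of 35.9 kcal/mol in electronic energy above the complex of the two partners at B3LYP-D3(BJ)/def2-SVP in the gas phase. On the height: the forecast of 36.0 kcal/mol for the barrier came out 0.1 kcal/mol too high, which counts as a hit. The other energy that the problem asks for comes out as a reaction energy of 7.1 kcal/mol between the minima at the two ends of the path at B3LYP-D3(BJ)/def2-SVP.

What does the ring look like at the saddle point? The forecaster thought that oxygen is the better acceptor and that the complex already places H4 near O3, so the new bond to oxygen should be partly made yet still beyond a normal hydroxyl distance. It also expected the bond from N6 to H6 to be stretched only part of the way out. The geometry at this level shows 1.27 Å for H6-C9 and 1.31 Å for H4-O3 and 1.40 Å for N6-H6 and 1.17 Å for N4-H4 at the transition state. For the bond to oxygen, the forecast of 1.30 Å for H4-O3 came out 0.01 Å too short, which counts as a hit. For the bond at the methylated nitrogen, the forecast of 1.30 Å for N6-H6 came out 0.10 Å too short, which counts as a hit.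

How far has each transfer gone? For what comes next, by bond order is meant the Wiberg bond order in the IAO basis, by charge the IAO charge. On the carbon side, N6-H6 and H6-C9 are about equally far along at the transition state, and on the oxygen side, at the transition state N4-H4 and H4-O3 are about equally far along. Between the two forming bonds, at the transition state H4-O3 is less advanced than H6-C9. As for the course of the path, along the path the bonds change in one stage.

Answer: a barrier of 35.9 kcal/mol above the complex of the two partners at B3LYP-D3(BJ)/def2-SVP; a reaction energy of 7.1 kcal/mol between the minima at the two ends of the path. On the same geometries the more reliable ωB97M-V/def2-TZVP gives this step a barrier of 46.0 kcal/mol.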